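Start with the drawing. In `[CH:5]#[N+:2][CH2-:1]` the carbon C5 carries one hydrogen and a triple bond to N2. N2 bears the formal plus charge. Next to it stands C1, a methylene end with the formal minus charge. So C5 and C1 are the two ends of a three-atom unit with N2 in the middle. In `Fc1ccccc1C[C:6]#[CH:9]` the triple bond runs between C6 and C9. C9 is the terminal carbon and carries one hydrogen. C6 carries a methylene group, and that methylene links it to a benzene ring. Fluorine sits on the ring carbon next to that link.

That gives me the whole step as drawn: `[CH:5]#[N+:2][CH2-:1].Fc1ccccc1C[C:6]#[CH:9]>>Fc1ccccc1C[C:6]1=[CH:9][CH2:1][N:2]=[CH:5]1`. As drawn, from left to right, this step is a 1,3-dipolar cycloaddition of a nitrile ylide to an alkyne.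

Now the bookkeeping. Two bonds form: C5-C6 and C1-C9. C5 joins C6, and C1 joins C9. C6-C9 and N2-C5 are each drawn triple on the left and double on the right. The product holds a five-membered ring. The fluorinated ring and its methylene stay as drawn on both sides. That is all I can read off the structures. Now I want heights and distances, and I fix the convention for them. The level is B3LYP-D3(BJ)/def2-SVP in the gas phase, the energies are given in electronic energy and a barrier is counted from the complex of the two partners, unless something else is named. Bond orders are Wiberg bond orders in the IAO basis.

Where does the transition state lie? The transition state lies at 26% of the stretch of the path in which the bonds change. Next I look at the atom pairs C5 and C6, C1 and C9. The point at 25% of the stretch of the path in which the bonds change has an electronic energy at B3LYP-D3(BJ)/def2-SVP in the gas phase of 12.0 kcal/mol above the complex of the two partners, with 2.45 Å for C5-C6 (bond order 0.20), 2.48 Å for C1-C9 (0.20).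

How high is the barrier? The calculation gives a 12.1 kcal/mol barrier at B3LYP-D3(BJ)/def2-SVP in the gas phase, in electronic energy, above the complex of the two partners. Beside it stands a 13.5 kcal/mol barrier at ωB97M-V/def2-TZVP//B3LYP-D3(BJ)/def2-SVP in the gas phase, in electronic energy, above the complex of the two partners.

How far have the bonds come at the transition state? Judged by how far the bond changes have come at the transition state, 20% on average (under 40% early, over 60% late), the transition state is early; the per cent of the stretch says where it lies on the way, which is another measure. Which of the two new bonds has come further there? C1-C9 and C5-C6 are about equally far along at the transition state.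

Do the two new bonds change together or one after the other? Along the path C1-C9 and C5-C6 change together. Where does each of them reach the middle of its change? C5-C6 has made half of its change by 51% of the stretch of the path in which the bonds change, and C1-C9 has made half of its change by 47% of that stretch.

Now I go back to C5-C6 and C1-C9 once more. The point at 98% of the stretch of the path in which the bonds change has an electronic energy at B3LYP-D3(BJ)/def2-SVP in the gas phase of 74.1 kcal/mol below the complex of the two partners, with 1.59 Å for C5-C6 (bond order 1.01), 1.66 Å for C1-C9 (0.97).

The path goes on beyond the point at 98% of that stretch: the energy there is still 12.8 kcal/mol above the minimum at the product end of the path. For the whole step I have a reaction energy of -86.9 kcal/mol at B3LYP-D3(BJ)/def2-SVP in the gas phase, in electronic energy, between the minima at the two ends of the path.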